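`c1ccc(O[C@@]23CCC[C@@H](C2)C[C:2](=[O:6])C3)cc1.[RuH2:4]<-1<-2(<-[P](C(C)C)(C(C)C)CC[NH:5]2CC[P]1(C(C)C)C(C)C)<-[C-]#[O+]`

Begin with what stays the same on both sides: the phenoxy group on its bridged bicycle, the ring skeleton around C2, and the ligands around Ru4. Here is the step: `c1ccc(O[C@@]23CCC[C@@H](C2)C[C:2](=[O:6])C3)cc1.[RuH2:4]<-1<-2(<-[P](C(C)C)(C(C)C)CC[NH:5]2CC[P]1(C(C)C)C(C)C)<-[C-]#[O+]>>c1ccc(O[C@@]23CCC[C@@H](C2)C[C@@H:2]([O-:6])C3)cc1.[RuH+:4]<-1<-2(<-[C-]#[O+])<-[NH:5](CC[P]1(C(C)C)C(C)C)CC[P]2(C(C)C)C(C)C`

The step is the shift of a hydride from a pincer complex of ruthenium to a carbonyl group, as far as the ion pair. What changes? In the drawing C2-H4 forms, and Ru4-H4 breaks. Both geometries and energies were produced by the neural network potential OrbMol v2. What sits on the metal? In the starting complex Ru4 holds carbon monoxide and an amine pincer with two diisopropylphosphino arms. Beside H4, Ru4 carries a further hydride, and N5 carries H5. At the start the two drawn molecules form one complex.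

The forecaster had the structures, the type of step, the method and a remark on the start, but no number. The forecaster reasoned that the hydrides on opposite sides of the metal pushed hard on each other, leaving H4 loose and very hydridic, while the electron-rich phosphine arms added to the drive and carbon monoxide, across from N5, only partly tempered the metal. It judged N5-H5 the decisive neighbour, holding O6 as H4 moved to C2, stabilising the growing negative charge on the alkoxide and keeping the ion pair together in the gas phase. It took the ketone, an unconjugated ring carbonyl in a bridged bicycle, for a moderate electrophile, somewhat hindered by the cage, and it noted that the outer-sphere path needed no vacant site on the metal and that the remote phenoxy group pulled only slightly. It reasoned that separating charge cost energy, yet the cation lost the hydride strain and the hydrogen bond from N5-H5 to O6 won much of the cost back, leaving the step modestly uphill. It expected the barrier to sit only a little above the product, the ion pair being a shallow basin. It also expected an uphill step to have a somewhat late saddle point, with C2-H4 well advanced and Ru4-H4 only modestly stretched.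

What did the calculation give for the moving hydrogen? C2-H4 is 1.67 Å in the transition state. The guess for C2-H4 in the transition structure, 1.55 Å, ended up 0.12 Å too short. At the saddle point Ru4-H4 reads 1.80 Å. The forecast of 1.86 Å for Ru4-H4 in the transition structure lay 0.06 Å too long. And the neighbour on nitrogen? At the saddle point O6···H5 is 1.86 Å, and N5-H5 measures 1.03 Å in the transition state. How do the atoms line up? The angle Ru4-H4-C2 is 143° at the saddle, and at the transition state the angle N5-H5-O6 comes to 151°. What of the carbonyl and the pincer nitrogen? O6-C2 measures 1.25 Å at the saddle point, and Ru4-N5 stands at 2.18 Å at the saddle point. Where do H5 and H4 finish? At the end H5 is still on N5 and holds O6, and the two ions lie together as a pair. At the end H4 still bridges to Ru4, a contact that is not drawn. No bond lengths are given for the start and the end, as too few were checked.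

OrbMol v2 was fitted to ωB97M-V/def2-TZVPD; a small network trained at this level on similar steps corrected the electronic energies. Now, what does the step cost? The measure is gas-phase electronic energy, from the starting minimum. The step climbs over a barrier of 11.2 kcal/mol. Just one starting conformer and arrangement of the partners was followed. On the barrier the forecaster offered 11.0 kcal/mol, which is 0.2 kcal/mol too low. The step ends 6.8 kcal/mol above its start, and that leaves 4.4 kcal/mol for the reverse step. The forecast of 6.0 kcal/mol for the end minus the start ended up 0.8 kcal/mol too low. Electronic energies include no zero-point energy, and a hydrogen moves in this step.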